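`C[C@H:1]1[CH:2]=[C:5](c2ccc([N+](=O)[O-])cc2)[CH2:3][C:4]1=[O:9]`

Reading the ring first. C4 is the ketone carbon, double-bonded to O9 and joined to C1 and C3. C1 carries a methyl group and C3 is a methylene. C5 carries the para-nitrophenyl group, and the double bond C2-C5 is flanked by C1 and C3. The ketone is a five-membered ring.

The step as drawn: `C[C@H:1]1[CH:2]=[C:5](c2ccc([N+](=O)[O-])cc2)[CH2:3][C:4]1=[O:9]>>C/[CH:1]=[CH:2]/[C:5](c1ccc([N+](=O)[O-])cc1)=[CH2:3].[C-:4]#[O+:9]`. The step drawn here, read from left to right, is a cheletropic loss of carbon monoxide from a cyclic ketone to a diene.

C1-C4 breaks and C3-C4 breaks. C2-C5 drops to a single bond. C1-C2 rises to a double bond and C5-C3 rises to a double bond. C4 and O9 leave as carbon monoxide.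

From the structures alone, the forecaster reasoned that the step costs energy overall. It reasoned that the two lost sigma bonds outweigh the new pi bond plus the bond order gained by carbon monoxide. The forecaster expected the conjugation of the nitrophenyl group with the diene to help. It expected the methyl group to help too, by leaving a more substituted trans alkene. For the climb, the forecaster reasoned that both sigma bonds must stretch substantially before the forming carbon monoxide and diene give any stabilisation back. The aryl group at C5 and the methyl group at C1 should ease the barrier through developing allylic character.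

The level is ωB97M-V/def2-TZVP//B3LYP-D3(BJ)/def2-SVP in the gas phase and the energies are given in electronic energy, unless something else is named; a barrier is counted from the reactant at its lowest located minimum.

First the climb itself. The calculation finds a 54.5 kcal/mol barrier in electronic energy above the reactant at its lowest located minimum at ωB97M-V/def2-TZVP//B3LYP-D3(BJ)/def2-SVP in the gas phase. The blind forecast of 44.0 kcal/mol for the barrier in electronic energy above the reactant at its lowest located minimum at ωB97M-V/def2-TZVP//B3LYP-D3(BJ)/def2-SVP in the gas phase came out 10.5 kcal/mol too low.

The next question is the starting point of the count. A second count comes to a 54.5 kcal/mol barrier in electronic energy above the minimum at the reactant end of the path at ωB97M-V/def2-TZVP//B3LYP-D3(BJ)/def2-SVP in the gas phase.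

Now the level of theory, with the geometries left as they are. The barrier in electronic energy above the reactant at its lowest located minimum in the gas phase, always with the saddle point and the minima on both sides as optimised at B3LYP-D3(BJ)/def2-SVP, comes to 52.4 kcal/mol at B3LYP-D3(BJ)/def2-SVP, 48.5 kcal/mol at B3LYP-D3(BJ)/def2-TZVP, 59.2 kcal/mol at PBE0-D3(BJ)/def2-SVP, 56.9 kcal/mol at ωB97X-D/6-311+G(d,p) and 54.5 kcal/mol at ωB97M-V/def2-TZVP. Take the shifts against the geometry's own level one at a time. Going from B3LYP-D3(BJ)/def2-SVP to B3LYP-D3(BJ)/def2-TZVP//B3LYP-D3(BJ)/def2-SVP, in electronic energy in the gas phase, lowers the barrier, counted from the reactant at its lowest located minimum, by 4.0 kcal/mol. Next, going from B3LYP-D3(BJ)/def2-SVP to PBE0-D3(BJ)/def2-SVP//B3LYP-D3(BJ)/def2-SVP, in electronic energy in the gas phase, raises the barrier, counted from the reactant at its lowest located minimum, by 6.7 kcal/mol. And going from B3LYP-D3(BJ)/def2-SVP to ωB97X-D/6-311+G(d,p)//B3LYP-D3(BJ)/def2-SVP, in electronic energy in the gas phase, raises the barrier, counted from the reactant at its lowest located minimum, by 4.5 kcal/mol.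

Last, where the step leads: the diene and carbon monoxide. The calculation has a reaction energy of 23.5 kcal/mol in electronic energy between the minima at the two ends of the path at ωB97M-V/def2-TZVP//B3LYP-D3(BJ)/def2-SVP in the gas phase. Beside it stands a reaction energy of 28.2 kcal/mol in electronic energy between the minima at the two ends of the path at B3LYP-D3(BJ)/def2-SVP in the gas phase. Another count gives a reaction energy of 24.4 kcal/mol in electronic energy between the separate, relaxed molecules of the two sides at ωB97M-V/def2-TZVP//B3LYP-D3(BJ)/def2-SVP in the gas phase. The blind forecast of 12.0 kcal/mol for the reaction energy in electronic energy between the separate, relaxed molecules of the two sides at ωB97M-V/def2-TZVP//B3LYP-D3(BJ)/def2-SVP in the gas phase came out 12.4 kcal/mol too low.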